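Which bonds change in this fluorinated diene, and how does the step run from one end to the other?

Let us begin with the drawing: `FC(F)(F)[C@H:6]([C@H:3](F)[CH:4]=[CH2:7])[CH:9]=[CH2:8]>>FC(F)(F)/[CH:6]=[CH:9]\[CH2:8][CH2:7]/[CH:4]=[CH:3]\F`. On the left, a fluorine sits on C3 and the trifluoromethyl group sits on C6, and C3 and C6 are bonded to each other. C3 also carries the double bond between C4 and C7, and C6 carries the double bond between C9 and C8. The step drawn here, read from left to right, is a Cope rearrangement. Compare the two sides and you can read off the changes. C7-C8 forms and C3-C6 breaks. C4-C3 and C6-C9 each rise to a double bond, while C7-C4 and C9-C8 each drop to a single bond.

Here is what a forecaster expected from the structures alone. The forecaster reasoned that no charged or radical intermediate was needed, so it expected a single transition state and one stage. The forecaster pictured the six carbons in a boat, and it judged that this arrangement should cost more than the parent chair. The forecaster thought that the fluorine and the trifluoromethyl group should weaken C3-C6 between them. It expected C3-C6 to be stretched before C7 and C8 had closed in, and it concluded that C3-C6 would change before C7-C8. It thought that these groups would also offset part of the cost of the boat, and it expected a barrier a little below that of an unsubstituted boat. A diene going over to a diene should be thermoneutral in character, and the forecaster inferred a transition state midway between the two ends.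

Now for the calculation, where energies are given in electronic energy at B3LYP-D3(BJ)/def2-SVP in the gas phase and a barrier is counted from the minimum at the reactant end of the path, unless something else is named. The transition state computed for this step is a boat. In addition, bond orders are Wiberg bond orders in the IAO basis.

Take C7-C8 and C3-C6: 5% into the stretch of the path in which the bonds change, the electronic energy at B3LYP-D3(BJ)/def2-SVP in the gas phase stands at 20.5 kcal/mol above the minimum at the reactant end of the path; C7-C8 is 2.71 Å long (bond order 0.02), C3-C6 is 1.73 Å long (0.85).

Where does the transition state lie? The transition state lies at 51% of the stretch of the path in which the bonds change. As to its position, the blind forecast that the transition state would be central holds: early or late is judged here by the bond orders: on average the two forming and breaking bonds have come 49% of their way at the transition state (early under 40%, late over 60%), which makes it central; the place on the way, in per cent of the stretch, is a second measure.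

How high is the climb? The calculation gives a barrier of 49.7 kcal/mol at ωB97M-V/def2-TZVP//B3LYP-D3(BJ)/def2-SVP in the gas phase, in electronic energy, above the minimum at the reactant end of the path. Beside it stands a barrier of 41.0 kcal/mol at B3LYP-D3(BJ)/def2-SVP in the gas phase, in electronic energy, above the minimum at the reactant end of the path. The blind forecast of 36.0 kcal/mol for the barrier in electronic energy above the minimum at the reactant end of the path at B3LYP-D3(BJ)/def2-SVP in the gas phase lies 5.0 kcal/mol under the calculated value. The blind forecast that the path would run in one stage holds: the path runs in one stage.

Do C3-C6 and C7-C8 change at once, or one after the other? The forecast that C3-C6 would change before C7-C8 along the path holds: along the path C7-C8 lags behind C3-C6. C3-C6 reaches half of its change at 41% of the stretch of the path in which the bonds change, and C7-C8 reaches half of its change at 61% of that stretch.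

Now C7-C8 and C3-C6 at that transition state: 51% into the stretch of the path in which the bonds change, the electronic energy at B3LYP-D3(BJ)/def2-SVP in the gas phase stands at 41.0 kcal/mol above the minimum at the reactant end of the path; C7-C8 is 2.30 Å long (bond order 0.34), C3-C6 is 2.31 Å long (0.34).

The point at 51% of that stretch is not the path's end: its energy stands 42.4 kcal/mol above the minimum at the product end of the path. The step comes out with a reaction energy of -1.4 kcal/mol at B3LYP-D3(BJ)/def2-SVP in the gas phase, in electronic energy, between the minima at the two ends of the path.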